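At the reactant end of the path, before any bond has started to change, both molecules still carry all of their bonds as drawn, and the reaction that links them reads `C=CC[N+:4](=[CH2:1])[O-:9].C[Se][CH:8]=[CH2:7]>>C=CC[N:4]1[CH2:1][CH2:7][C@H:8]([Se]C)[O:9]1`. The step drawn here, read from left to right, is a 1,3-dipolar cycloaddition of a nitrone to an alkene.

The nitrone stands on the left. Its central atom N4 bears a formal positive charge and three substituents: the methylene carbon C1, joined by a double bond; the oxygen O9, joined by a single bond and bearing a formal negative charge; and an allyl group, attached through its saturated methylene carbon. C1 carries two hydrogens and no other group. The carbon-carbon double bond of the allyl group stands unchanged on both sides of the reaction. The alkene is methyl vinyl selenide. Its double bond joins C7, a terminal methylene carbon, to C8, which carries one hydrogen and a methylselanyl group attached through selenium. One of the two alkene carbons therefore bears selenium directly, while the other bears only hydrogens.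

Two bonds form between the molecules. C1-C7 is a new bond between the methylene end of the nitrone and the methylene end of the alkene. O9-C8 is a new bond between the oxygen and the carbon that bears selenium. C1-N4 drops to a single bond, and C7-C8 drops to a single bond. N4 and O9 remain bonded to each other, and neither atom bears a formal charge in the product.

The product is a saturated five-membered ring, which runs from N4 through C1, C7, C8 and O9 and back to N4. The allyl group stays on N4, now a neutral ring nitrogen. The methylselanyl group stays on C8, which is bonded to the ring oxygen and is drawn as a stereocentre. C1 and C7 are ring methylene carbons, each with two hydrogens. At the saddle point the reacting atoms form a ring of five atoms, and the transition state is endo.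

Energies are electronic, at B3LYP-D3(BJ)/def2-SVP in the gas phase, counted from the complex of the two partners; how far a bond has come means the share made of its change in Wiberg bond order between the path's two ends. The barrier comes to 14.1 kcal/mol, the reaction energy to -23.5 kcal/mol. The saddle point in numbers: C1-C7 2.09 Å (bond order 0.45) and O9-C8 2.23 Å (bond order 0.31). At the saddle point the two forming bonds have come 38% of their way on the mean; its class, 415 steps computed alike, has a median of 39%, with eight of ten from 30% to 42%: this step lies inside that span. Cut in two at their median reaction energy, -20.9 kcal/mol, these steps part so: the more downhill half has its saddle points at a median of 37%, the other half at 41%: in this class the bonds have come less far at the saddle points of the more downhill steps; this step is of the more downhill half. Over 87 classes computed alike the classes' saddle points lie at a median of 27% in the most downhill third of the classes, by their median reaction energies (-107.9 kcal/mol to -31.5 kcal/mol), of 39% in the middle third and of 51% in the third at the uphill end (-9.5 kcal/mol to +39.7 kcal/mol); this step's class, at -20.9 kcal/mol, stands in the middle third; for related steps textbooks know this direction, the more downhill the earlier the saddle point, as the Hammond postulate. Within 9 points of the median of this step's class: there lie eight of ten or more of its steps, and so much a next step of the class has to allow for; less far the more downhill that next step is.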